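`Cl/[CH:3]=[CH:7]/[CH:9]=[CH2:6].CC(C)[CH:5]=[O:1]>>CC(C)[C@@H:5]1[C@@H:3](Cl)[CH:7]=[CH:9][CH2:6][O:1]1`

As drawn, a chlorine-bearing butadiene meets an aldehyde that carries an isopropyl group. Two bonds form, C3-C5 and C6-O1, and they close a six-membered ring that holds one oxygen atom, with one carbon-carbon double bond left in it. No bond breaks outright.

For the diene and the aldehyde, at the reactant end of the path the two partners lie side by side in one complex.

In the order reactant end of the path, transition state, product end, the bonds that change have these Wiberg orders (IAO basis, at B3LYP-D3(BJ)/def2-SVP): C3-C5 0.01, 0.43, 0.97; C6-O1 0.01, 0.39, 0.97; C7-C9 1.09, 1.43, 1.90; C3-C7 1.83, 1.40, 1.03; C9-C6 1.90, 1.44, 1.02; C5-O1 1.90, 1.43, 0.94.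

C3-C5 joins the chlorine-bearing carbon of the diene to the carbonyl carbon, and C6-O1 joins the methylene end of the diene to the carbonyl oxygen. In the calculation, the bonds that form or break have come about equally far at the transition state: between 40% and 44% of their change in bond order.

The synchronicity at the transition state is 0.95: it is counted only over the bonds that form or break (C3-C5 and C6-O1), not over those that only change their order, and 1 would mean that all of them have gone through the same share of their change in bond order.

In e, and once more in the order reactant end of the path, transition state, product end, the labelled atoms bear these IAO charges, at B3LYP-D3(BJ)/def2-SVP: C3 -0.15, -0.16, -0.08; C7 -0.15, -0.10, -0.15; C9 -0.13, -0.17, -0.15; C6 -0.28, -0.12, -0.04; C5 0.28, 0.16, 0.10; O1 -0.39, -0.43, -0.40.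

C5 is the carbonyl carbon of the aldehyde: it bears the isopropyl group and is double-bonded to O1 in the drawing. By the computed charges, on the way to the transition state C5 has become more negative by 0.12 e: the largest such shift among the labelled atoms.

C6 is the terminal methylene carbon of the diene, at the opposite end of the chain from the chlorine atom, and in the product it sits next to the ring oxygen. Among the carbon atoms and the oxygen atom of the reacting ring, the largest shift toward positive charge among the labelled atoms on the way to the transition state is C6's: 0.16 e.

Added up over the changing bonds that end at one atom, the Wiberg orders at the reactant end of the path, at the transition state and at the product end come to: C5 (C3-C5 and C5-O1): 1.91, 1.86, 1.91, the same within 0.10 at all three; C6 (C6-O1 and C9-C6): 1.91, 1.83, 1.99, at the transition state neither lowest nor highest by as much as 0.10.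

The transition state has its reacting atoms in a ring of six atoms, in the exo arrangement. For the ring closure through C3-C5 and C6-O1 the calculation gives a barrier in electronic energy above the separated molecules at ωB97M-V/def2-TZVP//B3LYP-D3(BJ)/def2-SVP in the gas phase that comes to 27.8 kcal/mol.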